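The bonds that change in `C[C:3](C)=[CH2:4].C=[C:2](C)[NH:7]N>>C=[C:2](C)[CH2:4][C:3](C)(C)[NH:7]N`: C2-C4 forms, N7-C3 forms, N7-C2 breaks, and C3-C4 drops to a single bond.

Reading the drawn structures: `[CH2:4]=[C:3](C)C` carries two methyl groups on C3 and a methylene end at C4, and `C=[C:2](C)[NH:7]N` has C2 bonded to a methyl group, a methylene end and N7, with a second nitrogen attached to N7. In `C=[C:2](C)[CH2:4][C:3](C)(C)[NH:7]N`, N7 stands on C3, C4 stands on C2, and the nitrogen-nitrogen bond is still there. C2 keeps its methyl group and its methylene end, and it ends up bonded to C4 where it was bonded to N7. This is one step with one saddle point, where the reacting atoms C2, C3, C4 and N7 form a ring of four atoms.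

The saddle point and the minima on both sides were optimised at B3LYP-D3(BJ)/def2-SVP; every other level here is a single point on those geometries. Open questions for these notes: how high is this barrier at the geometry's own level? What does the dispersion term do to it? What does going to M06-2X/def2-TZVP or to ωB97M-V/def2-TZVP do, and how high does the barrier stand at each level?

Convention for everything below: energies are given in electronic energy at B3LYP-D3(BJ)/def2-SVP in the gas phase, unless something else is named, and a barrier is counted from the separated molecules.

The shifts come ahead of the barriers. Start with the dispersion term: at B3LYP-D3(BJ)/def2-SVP, in electronic energy, the D3(BJ) dispersion term lowers the barrier, counted from the separated molecules, by 9.5 kcal/mol. Next, set against B3LYP-D3(BJ)/def2-SVP, M06-2X/def2-TZVP//B3LYP-D3(BJ)/def2-SVP raises the barrier, counted from the separated molecules, by 4.0 kcal/mol, both in electronic energy in the gas phase. For the remaining single point, set against B3LYP-D3(BJ)/def2-SVP, ωB97M-V/def2-TZVP//B3LYP-D3(BJ)/def2-SVP raises the barrier, counted from the separated molecules, by 3.4 kcal/mol, both in electronic energy in the gas phase.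

Now the barriers themselves, in the same order of levels. For the geometry's own level I note a barrier in electronic energy above the separated molecules at B3LYP-D3(BJ)/def2-SVP in the gas phase that comes to 59.3 kcal/mol. Next in these notes comes a barrier in electronic energy above the separated molecules at B3LYP/def2-SVP//B3LYP-D3(BJ)/def2-SVP in the gas phase that comes to 68.7 kcal/mol. After that stands a barrier in electronic energy above the separated molecules at M06-2X/def2-TZVP//B3LYP-D3(BJ)/def2-SVP in the gas phase that comes to 63.3 kcal/mol. The single point that closes the list has a barrier in electronic energy above the separated molecules at ωB97M-V/def2-TZVP//B3LYP-D3(BJ)/def2-SVP in the gas phase that comes to 62.7 kcal/mol.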